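`C[C:1](=[CH2:7])[CH2:8][S@:4](C)=[N:9]C(=O)c1ccco1`

The bonds to be made and broken are C7-N9 and C8-S4, and the atoms carry these labels in `C[C:1](=[CH2:7])[CH2:8][S@:4](C)=[N:9]C(=O)c1ccco1>>C[C:1]([CH2:7][N:9](C(=O)c1ccco1)[S:4]C)=[CH2:8]`. The step drawn here, read from left to right, is a [2,3] rearrangement of an allyl sulfilimine to an N-allyl sulfenamide.

On the left stands a single neutral molecule, the sulfilimine. Its sulfur, S4, is bonded to the methylene carbon C8 and by a double bond to N9, and the drawing gives this sulfur a defined configuration. A methyl group sits on S4 as well. N9 bears a carbonyl group, whose carbon is attached to a furan ring at the ring carbon next to the ring oxygen. C8 is joined by a single bond to C1, which carries a methyl group and a double bond to the methylene carbon C7.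

On the right stands a single molecule again, the sulfenamide. C7-N9 is a new bond, and C8-S4 is lost. C7-C1 drops to a single bond, and C1-C8 rises to a double bond, which makes C8 the methylene end of the alkene. The link between sulfur and nitrogen is drawn single here, and the product formula marks no configuration at sulfur. N9 is now bonded to three atoms: the carbonyl carbon, S4 and C7.

Both reaction energies are differences between the reactant and the product, each at its lowest located minimum, product side less reactant side; in this class one molecule becomes another; geometries, harmonic frequencies and energies are all computed at B3LYP-D3(BJ)/def2-SVP in the gas phase. A correction of +0.8 kcal/mol leads from this step's reaction energy of -25.3 kcal/mol in electronic energy to -24.5 kcal/mol with zero-point energy. Every vibration keeps some energy even at absolute zero, its zero-point energy, and the correction is the change of that energy; as many molecules leave as entered, and what changes is how stiff the vibrations are. For the 17,607 computed steps of whatever class in which one molecule becomes another, the largest with 26 non-hydrogen atoms, 0.0 kcal/mol is the median correction, and from -0.9 kcal/mol to +1.9 kcal/mol lie four in five; without a class to go by, the rule by the count of molecules gives the estimate: the electronic reaction energy itself, with a margin of 1.9 kcal/mol. Within the class, over 70 counted steps, the correction has its median at +1.1 kcal/mol; +0.6 kcal/mol to +1.3 kcal/mol holds four of five; this step lies inside that range. To estimate the reaction energy with zero-point energy of a further step of this class, add 1.1 kcal/mol to its electronic reaction energy and allow a margin of 0.5 kcal/mol, that range's farthest reach from its median, which covers at least four in five of the counted steps; such a margin covers the correction alone and says nothing of how accurate either reaction energy is. On this step the rule by the count of molecules adds nothing: -25.3 kcal/mol against -24.5 kcal/mol computed, 0.8 kcal/mol apart, inside the count's margin of 1.9 kcal/mol. By the class's rule the estimate is -25.3 kcal/mol plus 1.1 kcal/mol, or -24.2 kcal/mol: a gap of 0.3 kcal/mol to the computed -24.5 kcal/mol, inside that rule's margin of 0.5 kcal/mol; the nearer estimate is the class's. The def2-SVP basis is too small for the bonds of oxidised sulfur. B3LYP-D3(BJ)/def2-SVP puts this step's electronic reaction energy too low: on the same geometries ωB97M-V/def2-TZVP gives -17.3 kcal/mol.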